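I start from what is drawn. The reactant is `C[CH:4]([CH:6]=[O:2])/[CH:1]=N\N`. C4 carries a methyl group, the aldehyde carbon C6 and the hydrazone carbon C1. C6 is double-bonded to O2. C1 is double-bonded to a nitrogen, and that nitrogen bears an amino group.

Now the product, `C/[CH:4]=[CH:6]/[O:2]/[CH:1]=N\N`. C1 sits on O2 here. C4 and C6 share a double bond, and the methyl group is still on C4. The hydrazone unit on C1 is drawn unchanged.

I list the changes. C1-O2 forms. C1-C4 breaks. C6-C4 rises to a double bond. C6-O2 drops to a single bond. So the hydrazone carbon moves from the carbon end to the oxygen end of a three-atom chain. I commit to that reading.

What does the saddle point look like? The reacting atoms are C1, O2, C6 and C4, and at the saddle point they form a ring of four atoms.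

How high is the barrier for such a shift? And how does the number differ from one level to another? I need a convention before any energy. For this text, what follows is electronic energy at B3LYP-D3(BJ)/def2-SVP in the gas phase wherever nothing else is named, with each barrier counted from the minimum at the reactant end of the path. The saddle point and the minima on both sides were optimised at that level. Every other level is a single point on those geometries.

I take the geometry's own level to begin. The saddle point stands at a 69.9 kcal/mol barrier in electronic energy above the minimum at the reactant end of the path at B3LYP-D3(BJ)/def2-SVP in the gas phase. The product side gives a 12.7 kcal/mol reaction energy in electronic energy between the minima at the two ends of the path at B3LYP-D3(BJ)/def2-SVP in the gas phase.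

Next I take the level without the dispersion term. The calculation returns a 69.3 kcal/mol barrier in electronic energy above the minimum at the reactant end of the path at B3LYP/def2-SVP//B3LYP-D3(BJ)/def2-SVP in the gas phase. Against the starting level, in electronic energy in the gas phase, the change from B3LYP-D3(BJ)/def2-SVP to B3LYP/def2-SVP//B3LYP-D3(BJ)/def2-SVP moves the barrier, counted from the minimum at the reactant end of the path, by 0.6 kcal/mol, which counts as about the same. Between the two ends I read a 10.7 kcal/mol reaction energy in electronic energy between the minima at the two ends of the path at B3LYP/def2-SVP//B3LYP-D3(BJ)/def2-SVP in the gas phase.

On to the third level. Here I find a 72.9 kcal/mol barrier in electronic energy above the minimum at the reactant end of the path at M06-2X/def2-TZVP//B3LYP-D3(BJ)/def2-SVP in the gas phase. As for the shift, in electronic energy in the gas phase, the change from B3LYP-D3(BJ)/def2-SVP to M06-2X/def2-TZVP//B3LYP-D3(BJ)/def2-SVP raises the barrier, counted from the minimum at the reactant end of the path, by 3.0 kcal/mol. The two minima are separated by a 10.2 kcal/mol reaction energy in electronic energy between the minima at the two ends of the path at M06-2X/def2-TZVP//B3LYP-D3(BJ)/def2-SVP in the gas phase.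

One level remains. It yields a 72.0 kcal/mol barrier in electronic energy above the minimum at the reactant end of the path at ωB97M-V/def2-TZVP//B3LYP-D3(BJ)/def2-SVP in the gas phase, and beside it a 12.7 kcal/mol reaction energy in electronic energy between the minima at the two ends of the path at ωB97M-V/def2-TZVP//B3LYP-D3(BJ)/def2-SVP in the gas phase. For the shift, in electronic energy in the gas phase, the change from B3LYP-D3(BJ)/def2-SVP to ωB97M-V/def2-TZVP//B3LYP-D3(BJ)/def2-SVP raises the barrier, counted from the minimum at the reactant end of the path, by 2.1 kcal/mol.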